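`C/[C:4](C(=O)O)=[C:3](/[OH:8])[CH:7]=O`

Let us start with what you can read off the drawing: C4 carries a methyl group and a carboxylic acid group, C3 carries the hydroxyl oxygen O8 and the formyl carbon C7, and a double bond joins C3 to C4, as you see here: `C/[C:4](C(=O)O)=[C:3](/[OH:8])[CH:7]=O>>[H]/[O+:8]=[C-:3]\[C:4](C)(C(=O)O)[CH:7]=O`. This step is classed by the bonds that change in it: a carbon-carbon bond forms, a carbon-carbon bond breaks, a carbon-oxygen single bond becomes a double bond and a carbon-carbon double bond becomes a single bond; the other members are steps that start from one molecule, taken from a public data set and computed anew, that share this pattern. Membership goes by the changing bonds and by which of them share an atom, not by what else the molecule bears; the largest member has 10 non-hydrogen atoms. What kind of molecule is the reactant? It is an enol, with the hydroxyl group and the formyl group side by side on C3, and with the carbon-carbon double bond running from that atom to C4. Which group changes its place? The formyl group does: C3-C7 breaks and C4-C7 forms in the same step, so the formyl group passes from C3 to its neighbour C4. And the other two bonds? C3-C4 drops to a single bond, and C3-O8 rises to a double bond. At the saddle point, three of the reacting atoms, C3, C4 and C7, form a ring, and O8 lies outside it. What is new in the product? C4 now bears four carbon neighbours, C3 has two neighbours and a formal negative charge, and O8 bears a formal positive charge. The geometries come from B3LYP-D3(BJ)/def2-SVP; the barriers, electronic energies in the gas phase, count from the minimum at the reactant end of the path. At B3LYP-D3(BJ)/def2-SVP this step's barrier is 66.0 kcal/mol, at ωB97M-V/def2-TZVP 62.8 kcal/mol: a move by -3.2 kcal/mol. In its class, 73 steps computed alike, the same change comes to -2.7 kcal/mol in the median and to between -4.4 kcal/mol and -0.3 kcal/mol in eight of ten: this step lies inside that span. To estimate the barrier at ωB97M-V/def2-TZVP of a next step computed alike, take its barrier at B3LYP-D3(BJ)/def2-SVP, add the median of the class and keep 2.4 kcal/mol as allowance; eight of ten or more of the counted steps lay inside. If nothing is added, this step's barrier at B3LYP-D3(BJ)/def2-SVP is 3.2 kcal/mol off the one at ωB97M-V/def2-TZVP; with the median added the sum reads 63.3 kcal/mol and misses by 0.5 kcal/mol: within the allowance. This step is itself among the 73 steps counted.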